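`[CoH:4]<-1(<-[P:5](C)(c2ccccc2)C)(<-[CH:6](Cn2c(-c3ccccc3)cs/c2=N/N=C/c2sccc2)=[CH2:2]1)(<-[C-:3]#[O+])<-[C-]#[O+]`

Next to cobalt Co4 sit the hydride H4 and a side-on alkene, C2 and C6, with a heterocyclic arm on C6: `[CoH:4]<-1(<-[P:5](C)(c2ccccc2)C)(<-[CH:6](Cn2c(-c3ccccc3)cs/c2=N/N=C/c2sccc2)=[CH2:2]1)(<-[C-:3]#[O+])<-[C-]#[O+]>>[Co:4](<-[C-]#[O+])([CH2:2][CH2:6]Cn1/c(=N\N=C\c2cccs2)scc1-c1ccccc1)(<-[P:5](C)(c1ccccc1)C)<-[C-:3]#[O+]`

At the start Co4 holds dimethylphenylphosphine and two carbon monoxide ligands. An arrow in the drawing marks a ligand atom that lends electrons to the metal, and arrows from neighbouring carbons stand together for one side-on hold. As drawn, the step is an insertion of an alkene into a cobalt-hydrogen bond that gives the linear alkyl. C6-H4 forms, and Co4-H4 and Co4-C6 pass into an agostic contact. The drawing omits it, but at the end H4 and C6 are still held by Co4, an agostic contact. The origin of both geometries and energies is a neural network potential named OrbMol v2; OrbMol v2 imitates ωB97M-V/def2-TZVPD, and a small network trained at that level on similar steps corrected geometries and energies alike. The complex was taken as a singlet at all three points. One arrangement of the ligands was computed. No other reactive group of the molecule was tried.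

The forecaster was given the drawing, the kind of step, the method and a note on the starting form, and no number. The forecaster began from a saturated metal and reasoned that insertion removed the alkene's donation and left an electron-poor alkyl with four ligands. It judged that the new metal-carbon bond to C2 and the new C6-H4 bond roughly offset the lost metal-hydrogen bond, the alkene's hold on the metal and the carbon-carbon pi bond, and it expected a step slightly uphill, with some relief from a hydrogen of the new chain leaning into the vacant site. It reasoned that the alkene was out of line with the metal-hydrogen bond and had to rotate before the transfer, at added cost. It judged that the carbonyls pulled electron density from the metal, which made the alkene easier to turn and the hydride easier to deliver, while the phosphine beside H4 held the hydride more firmly and added some crowding. It expected the heterocyclic arm on C6 to slow the approach of H4 a little, through its bulk alone. Hydrogen migration on cobalt, it reasoned, was an easy kind of step, and it settled on a moderate barrier. It expected a compact, four-centred saddle point, with Co4-H4 stretched only a little and C6-H4 long but clearly developing, as the non-directional orbital of hydrogen allowed early contact with both partners.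

Now to what the calculation found. Barriers are counted from the starting minimum, in gas-phase electronic energy. The path passes through a saddle point 9.5 kcal/mol above the start. The path began from one initial conformer. For the barrier the guess stood at 13.0 kcal/mol, 3.5 kcal/mol too high. The second minimum sits 1.8 kcal/mol below the first. The guess for end minus start, 3.0 kcal/mol, proved 4.8 kcal/mol too high. The electronic energies hold no zero-point energy, and a hydrogen moves in this step.

On to the geometry. At the start the alkene lies across the line from Co4 to H4, and at the transition state it is still partly turned. On Co4, P5 starts beside H4, and at the end it still stands beside H4. C6-H4 is 1.66 Å at the saddle and 1.16 Å after the step. On C6-H4 at the saddle the forecaster offered 1.68 Å, which is 0.02 Å too long. Co4-H4 is 1.46 Å before the step, 1.49 Å in the transition structure and 1.77 Å after the step. On Co4-H4 in the transition structure the forecaster named 1.52 Å, which is 0.03 Å too long. Co4-C6 runs from 2.07 Å through 2.08 Å in the transition structure to 2.21 Å. C6-C2 goes from 1.39 Å before the step to 1.41 Å at the transition state and to 1.50 Å after the step. Co4-C2 is 2.03 Å in the transition state and 1.95 Å after the step. Before the step Co4-P5 is 2.16 Å, at the transition state 2.20 Å, after the step 2.21 Å. At the saddle point Co4-C3 is 1.77 Å; it is 1.80 Å before the step and 1.75 Å after the step. The angle C2-Co4-H4 measures 84° at the saddle point. Which carbon ends on cobalt was set by the drawing and not found by the calculation.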